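Student: What has to happen in `COC/[CH:3]=[N+:6]1\CCC(=O)[N-:4]1.C[N:7]=[CH2:8]>>COC[C@@H:3]1[N:6]2CCC(=O)[N:4]2[N:7](C)[CH2:8]1`, and how high is the climb?

Tutor: Two bonds have to form, C3-C8 and N4-N7, and the drawing shows none breaking. C3-N6 drops to a single bond, and C8-N7 drops to a single bond. The step drawn here, read from left to right, is a 1,3-dipolar cycloaddition of an azomethine imine to an imine. This way round is one of two ways in which these two partners could add; calculation alone does not settle which way such partners take in an experiment. To name the players, partner A is `COC/[CH:3]=[N+:6]1\CCC(=O)[N-:4]1`, which bears C3, N4 and N6, and partner B is `[CH2:8]=[N:7]C`, which bears N7 and C8.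

Now look at what sits on the reacting atoms. C3 carries a methoxymethyl group and a hydrogen. N6 bears the formal plus charge and N4 the formal minus charge, and N4 is bonded to the carbonyl carbon. Partner A's ring has five atoms. N7 carries a methyl group, and C8 is a methylene end. The product holds two five-membered rings that share a bond.

That leaves several questions open. Do the two new bonds form in one stage or in two? Does one of them come first? How long are they at the saddle point?

The new bonds measure 1.88 Å for C3-C8 and 2.41 Å for N4-N7 at the transition state. This saddle point has the endo shape. To compare the bonds we need a scale: charges are IAO charges and bond orders are Wiberg bond orders in the IAO basis, at B3LYP-D3(BJ)/def2-SVP. How far has each new bond come? C3-C8 has made 56% of its change in bond order at the transition state, and N4-N7 has made 26% of its change in bond order. The two drawn double bonds show a C3-N6 bond order of 1.23 and a C8-N7 bond order of 1.46. As for the sequence, along the path C3-C8 changes before N4-N7. Where on the path are we, and how many stages are there? This is a central transition state, and the path has a single stage.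

Which pair of frontier orbitals lies closer? The gap from the HOMO of partner A to the LUMO of partner B at B3LYP-D3(BJ)/def2-SVP, 5.8 eV, is larger than the gap from the HOMO of partner B to the LUMO of partner A at B3LYP-D3(BJ)/def2-SVP, 5.2 eV.

Now for the energies. Energies are given in electronic energy at M06-2X/def2-TZVP//B3LYP-D3(BJ)/def2-SVP in the gas phase and a barrier is counted from the complex of the two partners, unless something else is named. What does it cost to bend each partner into shape? The electronic distortion energy of partner A at B3LYP-D3(BJ)/def2-SVP in the gas phase, 18.2 kcal/mol, is larger than that of partner B, 14.7 kcal/mol. How high is the climb itself? The calculation gives a barrier of 26.9 kcal/mol above the complex of the two partners, in electronic energy at M06-2X/def2-TZVP//B3LYP-D3(BJ)/def2-SVP in the gas phase. And where does the step end? The path closes with a reaction energy of -6.3 kcal/mol between the minima at the two ends of the path, in electronic energy at M06-2X/def2-TZVP//B3LYP-D3(BJ)/def2-SVP in the gas phase.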